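`CC(C)(C)[C:7]#[N+:9][CH2-:4].Cl[C:8]#[CH:3]>>CC(C)(C)[C:7]1=[N:9][CH2:4][CH:3]=[C:8]1Cl`

`CC[C:7]#[N+:9][CH2-:4].Cl[C:8]#[CH:3]>>CC[C:7]1=[N:9][CH2:4][CH:3]=[C:8]1Cl`

Taken from left to right as drawn, each of the two reactions is a 1,3-dipolar cycloaddition of a nitrile ylide to an alkyne.

Both the tert-butyl member and the ethyl member take the same alkyne, with chlorine on C8 and hydrogen on C3, and both build the same ring. On the left-hand side of each stand two separate molecules: that alkyne and a nitrile ylide, in which C7 is triply bonded to N9 and N9 carries the methylene end C4, drawn with a positive charge on N9 and a negative charge on C4. On the right-hand side stands one molecule with a five-membered ring. Going round that ring, the atoms run C7, N9, C4, C3, C8 and back to C7. The new bonds are C7-C8 and C4-C3. No bond is cut through. The triple bond C8-C3 is a double bond on the right-hand side, and the carbon-nitrogen triple bond of the ylide is a double bond there too. C4 is now a ring methylene and carries no charge. The one change from member to member is the group on C7: tert-butyl in the tert-butyl member, ethyl in the ethyl member. On both sides that group sits directly on C7, an atom that takes a new bond.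

Reactants and products keep the structures optimised at B3LYP-D3(BJ)/def2-SVP, at whichever level their energy is computed; which member has the lower, that is the more negative, reaction energy is said only for differences above 1.0 kcal/mol; gas phase and electronic energy are common to the four reaction energies; either member's reaction energy is a difference between the separate, relaxed molecules of the two sides: right-hand side less left-hand side.

The tert-butyl member's reaction energy at B3LYP-D3(BJ)/def2-SVP amounts to -100.4 kcal/mol, the ethyl member's to -101.3 kcal/mol; with a difference of 0.9 kcal/mol no lower member is named.

At ωB97M-V/def2-TZVP, -102.9 kcal/mol is computed as the reaction energy of the tert-butyl member, -104.7 kcal/mol as that of the ethyl member; the ethyl member's reaction energy is the lower of the two, by 1.8 kcal/mol.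

The difference, the ethyl member's reaction energy less the tert-butyl member's, is itself a reaction energy: that of a formal exchange, the ethyl member's reaction run forwards and the tert-butyl member's run backwards.

From B3LYP-D3(BJ)/def2-SVP to ωB97M-V/def2-TZVP, -2.5 kcal/mol is the shift of the tert-butyl member's reaction energy and -3.4 kcal/mol that of the ethyl member's; the difference between the two changes by 0.9 kcal/mol, from -0.9 kcal/mol to -1.8 kcal/mol.

For this class the count runs over 330 pairs, which draw on 305 reactions: one reaction energy shifts by 2.9 kcal/mol and a pair's difference by 0.4 kcal/mol (median sizes); in eight pairs out of ten the difference changes by 0.7 kcal/mol at most; for the 193 pairs that can be ranked at B3LYP-D3(BJ)/def2-SVP, the ranking at ωB97M-V/def2-TZVP is the same in 174, reversed in none and too close to call in 19; this pair was itself counted for the class.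

For a pair of the class that was not counted, the difference at B3LYP-D3(BJ)/def2-SVP serves as the estimate at ωB97M-V/def2-TZVP, to within 0.7 kcal/mol eight times out of ten; the ranking is kept in 174 of 193 ranked pairs; single reaction energies are shifted at least twice as much, 2.9 kcal/mol against 0.4 kcal/mol in the median; the 0.7 kcal/mol reflects how the differences scatter, not how accurate either level is.

Held against that rule, this pair's difference changes by 0.9 kcal/mol, outside the rule's 0.7 kcal/mol; and a ranking is possible at ωB97M-V/def2-TZVP (the ethyl member lower) but not at B3LYP-D3(BJ)/def2-SVP.

How often such an estimate holds was counted on some computed cases of the class; for further cases it may hold less often.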